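The reaction as drawn: `c1nc(N2CCN(C(Nc3c[n:7]c4cc(C)ccn4c3=O)=O)CC2)ccc1.C([CH2:2][Cl:3])(=O)NC>>C(=O)(Nc1c(n2c(cc(C)cc2)[n+:7]([CH2:2]C(=O)NC)c1)=O)N1CCN(CC1)c1ncccc1.[Cl-:3]`.

In the substrate, N7 is a ring nitrogen that bears no hydrogen. One of its neighbours is a ring carbon with a single hydrogen, and next to that carbon stands the ring carbon that carries the urea group. The other neighbour of N7 is a ring-fusion carbon, which is bonded to the second ring nitrogen. In the chloroacetamide, C2 is a methylene carbon bonded to Cl3 and to the carbonyl carbon of the methylamide group.

The step is a halide displacement at carbon by a pyridine-type nitrogen.

Which bonds change? N7-C2 forms and C2-Cl3 breaks. Both reactants are neutral as drawn, while the product side holds a ring cation, with a formal positive charge on N7, and a chloride ion.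

What do these two bonds look like at the saddle point, and what angle do the three atoms make? The reactant side has C2-Cl3 at 1.79 Å at the start of the path. The transition state shows 1.93 Å for N7-C2 and 2.36 Å for C2-Cl3 at the saddle point, along with an angle N7-C2-Cl3 of 173° in the transition state. The product side has N7-C2 of length 1.47 Å at the path's product end.

How much bonding do the two contacts carry in that structure? Here, GFN2-xTB provided both the charges and the Wiberg bond orders. The computation yields N7-C2 with a bond order of 0.41 at the transition state and C2-Cl3 with a bond order of 0.45.

Which partner gives electrons? Between the two, the substrate has given up charge at the transition state, and the chloroacetamide has taken up charge at the transition state.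

How high does this saddle point stand? A neural network potential named OrbMol v2 supplied the geometries and energies. As for the energy, the measure is gas-phase free energy (298 K and 1 atm, low modes after Grimme), from the complex of both partners, unless noted. For the step as drawn, the calculation yields a barrier that comes to 35.5 kcal/mol. One initial conformer underlies the barrier. The potential imitates ωB97M-V in def2-TZVPD.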